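`COC(=O)[N:6]=[N+:1]=[N-:8].CCC(=O)/[CH:5]=[CH:4]/C`

Which groups stand on the reacting atoms? In the azide, N6 carries a methoxycarbonyl group, and N1 and N8 run on from it as a chain of nitrogens. In the enone, C5 carries the carbonyl group of an ethyl ketone, and C4 carries a methyl group. The step as drawn is `COC(=O)[N:6]=[N+:1]=[N-:8].CCC(=O)/[CH:5]=[CH:4]/C>>CCC(=O)[C@@H:5]1[N:6](C(=O)OC)[N:1]=[N:8][C@H:4]1C`.

What changes between the two sides? Two bonds form, N6-C5 and N8-C4, and they close a five-membered ring. C5-C4 drops to a single bond, and so does N6-N1.

The step drawn here, read from left to right, is a 1,3-dipolar cycloaddition of an azide to an alkene.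

What should the structures lead one to anticipate for the energy? The forecaster reasoned that the ester group and the ketone made both partners electron-poor, so that the orbital match would be less than ideal. The methyl group on C4 should add some cost at the forming N8-C4 bond. The forecaster concluded that the barrier would lie on the high side. For the overall energy change, the forecaster reasoned that trading two pi bonds for two sigma bonds would release energy. The lost enone conjugation and the limited stability of the product ring should trim that gain.

How high is the barrier? Energies are given in electronic energy at ωB97M-V/def2-TZVP//B3LYP-D3(BJ)/def2-SVP in the gas phase and a barrier is counted from the separated molecules, unless something else is named. The calculation arrives at a barrier of 20.3 kcal/mol in electronic energy above the separated molecules at ωB97M-V/def2-TZVP//B3LYP-D3(BJ)/def2-SVP in the gas phase. The blind forecast of 24.0 kcal/mol for the barrier in electronic energy above the separated molecules at ωB97M-V/def2-TZVP//B3LYP-D3(BJ)/def2-SVP in the gas phase lies 3.7 kcal/mol over the calculated value.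

Does that figure depend on the level of theory? On the geometries optimised at B3LYP-D3(BJ)/def2-SVP, the saddle point's and those of the minima on both sides, the barrier in electronic energy above the separated molecules in the gas phase comes to 12.6 kcal/mol at B3LYP-D3(BJ)/def2-SVP, 19.3 kcal/mol at B3LYP/6-31G(d), 17.5 kcal/mol at M06-2X/6-31G(d), 23.2 kcal/mol at M06-2X/def2-TZVP and 20.3 kcal/mol at ωB97M-V/def2-TZVP.

How far does each of three levels stand from the level of the geometries? First, from B3LYP-D3(BJ)/def2-SVP to B3LYP/6-31G(d)//B3LYP-D3(BJ)/def2-SVP the barrier, counted from the separated molecules, rises by 6.7 kcal/mol; both barriers are in electronic energy in the gas phase. Then, from B3LYP-D3(BJ)/def2-SVP to M06-2X/6-31G(d)//B3LYP-D3(BJ)/def2-SVP the barrier, counted from the separated molecules, rises by 4.9 kcal/mol; both barriers are in electronic energy in the gas phase. And from B3LYP-D3(BJ)/def2-SVP to M06-2X/def2-TZVP//B3LYP-D3(BJ)/def2-SVP the barrier, counted from the separated molecules, rises by 10.6 kcal/mol; both barriers are in electronic energy in the gas phase.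

Where does the step lead? The step delivers a reaction energy that comes to -23.6 kcal/mol in electronic energy between the minima at the two ends of the path at ωB97M-V/def2-TZVP//B3LYP-D3(BJ)/def2-SVP in the gas phase. The same path shows a reaction energy that comes to -17.5 kcal/mol in electronic energy between the minima at the two ends of the path at B3LYP-D3(BJ)/def2-SVP in the gas phase. The calculation adds a reaction energy that comes to -30.0 kcal/mol in electronic energy between the separate, relaxed molecules of the two sides at ωB97M-V/def2-TZVP//B3LYP-D3(BJ)/def2-SVP in the gas phase. The blind forecast of -26.0 kcal/mol for the reaction energy in electronic energy between the separate, relaxed molecules of the two sides at ωB97M-V/def2-TZVP//B3LYP-D3(BJ)/def2-SVP in the gas phase lies 4.0 kcal/mol over the calculated value.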